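The bonds to be made and broken in this step carry the atom labels of the reaction as drawn, `N[C@:7]1([CH2:2]O)[C:4](=O)[CH2:1]1>>N[C:7]([C:4](=O)[CH2:2]O)=[CH2:1]`. Steps of two public data sets, computed anew, with the same pattern of forming, breaking and order-changing bonds between the same elements make up its class. C2-C4 forms, C7-C2 breaks, C1-C4 breaks, and C7-C1 rises to a double bond. One bond forms and two break, and no bond to hydrogen is touched, so reactant and product are isomers. The reactant is a cyclopropanone: C1, C4 and C7 make up a three-membered ring, with C4 as the carbonyl carbon, C1 as a methylene group and C7 as a ring carbon with no hydrogen. C7 bears two groups outside the ring, an amino group and a hydroxymethyl group, and it is the one stereocentre of the reactant as drawn. C2 is the carbon of that hydroxymethyl group and bears a hydroxyl oxygen and two hydrogens. The ring bond between the carbonyl carbon and the amino-bearing carbon stands on both sides of the reaction as drawn. Neither the amino group nor the hydroxyl group takes part in any of the bond changes. At the saddle point the reacting atoms C1, C2, C4 and C7 form a ring of four atoms. The product is an open-chain ketone: C4 now bears C2 with its hydroxyl group beside the carbonyl oxygen and C7, and C7 bears the amino group and a double bond to the terminal methylene carbon C1, with no stereocentre left in the molecule. The geometries come from B3LYP-D3(BJ)/def2-SVP; the barriers, electronic energies in the gas phase, count from the minimum at the reactant end of the path. From B3LYP/def2-SVP to B3LYP-D3(BJ)/def2-SVP this step's barrier goes from 43.0 kcal/mol to 43.1 kcal/mol: by +0.1 kcal/mol. In its class, 413 steps computed alike, the same change comes to -0.5 kcal/mol in the median and to between -1.3 kcal/mol and +0.1 kcal/mol in eight of ten: this step lies at the upper edge of that span. The class's median move, -0.5 kcal/mol, is small: what counts on a next step of this class computed alike is the allowance: the barrier at B3LYP/def2-SVP with the median added came within 0.8 kcal/mol of the barrier at B3LYP-D3(BJ)/def2-SVP in eight of ten or more of these steps. For this step too the sum came within the allowance: 42.5 kcal/mol, 0.6 kcal/mol from its barrier at B3LYP-D3(BJ)/def2-SVP; taken as it is, the barrier at B3LYP/def2-SVP misses that at B3LYP-D3(BJ)/def2-SVP by 0.1 kcal/mol; this step is itself among the 413 steps counted.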